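`C=C(Cl)/[CH:9]=[CH:2]\[CH:7]=[CH:3]/[CH2:1]C(C)(C)C`

Notes to self on this hydrogen shift. C1 is a saturated carbon carrying the tert-butyl group and H1, and it is bonded to C3. C9 sits at the other end of the chain and carries the chlorine-bearing vinyl group. Between them lie the C2-C9 and C3-C7 double bonds, joined through C7-C2.

The reaction as drawn: `C=C(Cl)/[CH:9]=[CH:2]\[CH:7]=[CH:3]/[CH2:1]C(C)(C)C>>C=C(Cl)[CH2:9]/[CH:2]=[CH:7]\[CH:3]=[CH:1]\C(C)(C)C`.

H1-C1 breaks and H1-C9 forms. C1-C3 rises to a double bond, and so does C7-C2. C3-C7 drops to a single bond, and so does C2-C9.

The step drawn here, read from left to right, is a [1,5]-sigmatropic hydrogen shift.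

How high should the barrier be from the structures alone? The forecaster reasoned that the Z double bonds would already hold C1 and C9 close, so little conformational penalty would be added, but that premise is mistaken, as the diene must also turn s-cis about the C7-C2 single bond to bring them close. It expected the tert-butyl group on C1 to weaken H1-C1 slightly. The chlorovinyl group on C9 should extend conjugation into the transition state. The forecaster concluded that both groups would trim the barrier a little.

The forecaster reasoned that two effects would oppose each other in the reaction energy. The product would lose conjugation, with the chlorovinyl unit cut off behind a methylene at C9. The trans double bond at the tert-butyl group should pay that back. The forecaster concluded that these would roughly cancel and that the step would be very slightly downhill.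

What follows is electronic energy at ωB97M-V/def2-TZVP on geometries from B3LYP-D3(BJ)/def2-SVP in the gas phase wherever nothing else is named, with each barrier counted from the reactant at its lowest located minimum.

The starting point for the saddle is a 36.4 kcal/mol barrier in electronic energy above the reactant at its lowest located minimum at ωB97M-V/def2-TZVP//B3LYP-D3(BJ)/def2-SVP in the gas phase.

The blind forecast of 33.0 kcal/mol for the barrier in electronic energy above the reactant at its lowest located minimum at ωB97M-V/def2-TZVP//B3LYP-D3(BJ)/def2-SVP in the gas phase came out 3.4 kcal/mol too low.

Now the other kinds of energy, one at a time. The first correction brings a 32.6 kcal/mol barrier in electronic energy with zero-point energy above the reactant at its lowest located minimum at ωB97M-V/def2-TZVP//B3LYP-D3(BJ)/def2-SVP in the gas phase. Going on from there, the calculation has a 32.2 kcal/mol barrier in enthalpy above the reactant at its lowest located minimum at ωB97M-V/def2-TZVP//B3LYP-D3(BJ)/def2-SVP in the gas phase. Free energy then comes in as a 34.2 kcal/mol barrier in free energy (harmonic, 1 atm) above the reactant at its lowest located minimum at ωB97M-V/def2-TZVP//B3LYP-D3(BJ)/def2-SVP in the gas phase. Treating the soft vibrations differently gives a 33.4 kcal/mol barrier in free energy (low modes after Grimme, 1 atm) above the reactant at its lowest located minimum at ωB97M-V/def2-TZVP//B3LYP-D3(BJ)/def2-SVP in the gas phase.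

The standard state of a free energy names the condition at which each species is taken, and for a dissolved species that condition is a fixed concentration in place of a fixed pressure.

Switching to that reference leaves a 34.2 kcal/mol barrier in free energy (harmonic, 1 M) above the reactant at its lowest located minimum at ωB97M-V/def2-TZVP//B3LYP-D3(BJ)/def2-SVP in the gas phase. The matching figure with the soft vibrations treated the other way is a 33.4 kcal/mol barrier in free energy (low modes after Grimme, 1 M) above the reactant at its lowest located minimum at ωB97M-V/def2-TZVP//B3LYP-D3(BJ)/def2-SVP in the gas phase.

Now where the step leads. The path starts this part with a reaction energy in electronic energy between the minima at the two ends of the path at B3LYP-D3(BJ)/def2-SVP in the gas phase that comes to -0.6 kcal/mol. Next stands a reaction energy in electronic energy between the minima at the two ends of the path at ωB97M-V/def2-TZVP//B3LYP-D3(BJ)/def2-SVP in the gas phase that comes to -1.7 kcal/mol. Then comes a reaction energy in electronic energy between the separate, relaxed molecules of the two sides at ωB97M-V/def2-TZVP//B3LYP-D3(BJ)/def2-SVP in the gas phase that comes to -1.9 kcal/mol.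

The blind forecast of -1.0 kcal/mol for the reaction energy in electronic energy between the separate, relaxed molecules of the two sides at ωB97M-V/def2-TZVP//B3LYP-D3(BJ)/def2-SVP in the gas phase came out 0.9 kcal/mol too high, which counts as a hit.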